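`c1ccc2c(c1)ncn2Cc1nnc(-c2cc[c:3]([Br:4])cc2)o1.[Cu:2]<-1(<-[n]2ccccc2-c2[n]1cccc2)[N:1]1C(CCC1)=O`

Nitrogen atoms alone sit next to Cu2 at the start of this step: `c1ccc2c(c1)ncn2Cc1nnc(-c2cc[c:3]([Br:4])cc2)o1.[Cu:2]<-1(<-[n]2ccccc2-c2[n]1cccc2)[N:1]1C(CCC1)=O>>[Cu:2]<-1([N:1]2CCCC2=O)([Br:4])([c:3]2ccc(cc2)-c2oc(nn2)Cn2cnc3ccccc32)<-[n]2ccccc2-c2cccc[n]12`. In the starting complex Cu2 carries bipyridine and a deprotonated pyrrolidinone. N1 belongs to the pyrrolidinone ring and is bonded to its carbonyl carbon. The partner carries bromine Br4 on ring carbon C3, and opposite C3 on that benzene ring stands an oxadiazole ring, linked through a methylene group to a benzimidazole nitrogen. At the start the two molecules form a single complex, and the aryl halide is not yet bound to Cu2 at the start, and its approach is part of the climb. The drawing shows an oxidative addition of an aryl halide to a neutral copper complex. In the drawing Cu2-C3 and Cu2-Br4 form while C3-Br4 breaks. Energies and geometries rest on a neural network potential named OrbMol v2. All three points were computed with paired spins, as a singlet.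

The forecaster had the drawing, the kind of step, the method and a note on the starting form, but no number. The forecaster read Cu2 as an electron-rich, low-valent centre, a fair nucleophile under the push of the amidate at N1, yet judged that copper resisted becoming high-valent, its d electrons being tightly held. The crowded high-valent product, carrying aryl, bromide, amidate and both bipyridine nitrogens, seemed sure to lie uphill, with one ligand only weakly held. The forecaster judged that the oxadiazole helped by withdrawing electrons, lowering the antibonding level of C3-Br4 and stabilising charge on the ring, and it counted bromide as a reasonable leaving group. Against that stood the stacked start, whose dispersion contact was partly lost on the climb, with nothing in the gas phase to stabilise the charge separation at the transition state, and the forecaster settled on a high barrier. From the uphill step the forecaster reasoned toward a late saddle point with Cu2, C3 and Br4 all in contact, Cu2-C3 already almost a bond and C3-Br4 clearly stretched, and it expected only a modest way back.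

In the calculation, at the saddle point C3-Br4 reads 2.27 Å; it is 1.89 Å at the start and 2.93 Å at the end. The guess for C3-Br4 in the transition structure, 2.20 Å, was 0.07 Å too short. Cu2-C3 is 2.02 Å in the transition state and 1.90 Å at the end. The guess for Cu2-C3 in the transition structure, 1.97 Å, lay 0.05 Å too short. At the transition state Cu2-Br4 is 2.37 Å, at the end 2.31 Å. The angle C3-Cu2-Br4 is 62° at the saddle point and 88° at the end, and the angle N1-Cu2-C3 runs from 93° in the transition state to 84° at the end. At the transition state Cu2-N1 is 1.96 Å, at the end 1.88 Å.

OrbMol v2 imitates ωB97M-V/def2-TZVPD, and a small network trained at that level on similar steps corrected its electronic energies. Zero-point energy is left out of the electronic energies. Gas-phase electronic energy is meant, counted from the first minimum. The calculation gives a 33.3 kcal/mol barrier. Only one starting arrangement and conformer of the partners was followed. The guess for the barrier, 30.0 kcal/mol, lay 3.3 kcal/mol too low. The step ends 25.9 kcal/mol above its start, which leaves a barrier of 7.4 kcal/mol for the way back. For the end minus the start the guess came to 12.0 kcal/mol, 13.9 kcal/mol too low. At the end of this step one nitrogen of the chelating ligand is held only loosely by copper.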